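We begin with what the forecaster could see: the two structures, the bonds that change, the level and the medium, and no number from the calculation.

The step drawn here, read from left to right, is a Diels-Alder reaction of an azine with an alkene.

Here partner A is `[cH:2]1[cH:1][n:4][n:5][cH:11][n:6]1`, which bears C1, C2, N4, N5, N6 and C11, and partner B is `[CH2:9]=[CH:8]C(C)(C)C`, which bears C8 and C9. Let us read the drawing at the board. Partner A is a six-membered ring of three carbons and three nitrogens, with N4 bonded to N5 and with N6 set between C2 and C11. Partner B carries a tert-butyl group on C8, and C9 is its methylene end. Two bonds form, C1-C9 and C11-C8. In the product C1 and C11 are the bridgeheads, joined by three bridges of two atoms each: N4-N5, C2-N6 and C9-C8. N4-N5 and C2-N6 are drawn there as double bonds, and C9-C8 has dropped from a double to a single bond.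

Now we follow the forecaster, who had only this much. The forecaster reasoned that the ring would act as an electron-poor diene through C1 and C11, and that the alkene would push electrons into it. The forecaster thought that C9 would be the end that best supplies that density, and that C8 would carry the developing positive character with help from the tert-butyl group. The forecaster concluded that C1-C9 would be the tighter contact at the transition state. The tert-butyl group on C8 should also make the approach to C11 difficult, and C11-C8 was expected to stay long. The forecaster judged that the transition state would be central, with one bond substantially formed and the other beginning. For the height of the climb, the forecaster reasoned that the ring would have to give up its stabilisation on the way up. A plain alkyl-substituted alkene would offer no strong donor, and the tert-butyl group would add a further cost. The forecaster inferred its figure for the barrier from these costs.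

Let us turn to the optimised saddle point, where we find C1-C9 at 2.11 Å at the transition state. The forecast of 2.15 Å for C1-C9 was 0.04 Å too long, which counts as a hit. At the tert-butyl end the calculation has C11-C8 at 2.18 Å. The forecast of 2.55 Å for C11-C8 was 0.37 Å too long. For scale, the path ends with C1-C9 at 1.56 Å at the product end of the path and C11-C8 at 1.57 Å.

How far have the bonds come at the saddle point? We need a scale for that, and the charges are IAO charges and the bond orders are of Wiberg's kind, in the IAO basis, at B3LYP-D3(BJ)/def2-SVP. On this scale the two new contacts stand with C1-C9 with a bond order of 0.42 at the transition state and C11-C8 with a bond order of 0.38. In the three bridges we read N4-N5 with a bond order of 1.64, C2-N6 with a bond order of 1.61 and C9-C8 with a bond order of 1.46. C1-C9 has made 44% of its change in bond order, and C11-C8 has made 40% of its change in bond order. The two forming bonds have made 42% of their change in bond order on average. The calculation also assigns a synchronicity of 0.95 at the transition state. At the transition state, C1-C9 and C11-C8 are about equally far along. Along the path the bonds change in one stage. The blind forecast that the transition state would be central holds: the transition state is central.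

Next we look at the electrons. The separated partners have the LUMO of partner A at -2.3 eV at B3LYP-D3(BJ)/def2-SVP and the HOMO of partner B at -7.0 eV at B3LYP-D3(BJ)/def2-SVP. The gap from the HOMO of partner B to the LUMO of partner A at B3LYP-D3(BJ)/def2-SVP, 4.7 eV, is smaller than the gap from the HOMO of partner A to the LUMO of partner B at B3LYP-D3(BJ)/def2-SVP, 7.1 eV. On the side of the charges, partner A has taken up 0.12 e of charge at the transition state.

That leaves the energies, which we have kept for the end of the board. What follows is electronic energy with zero-point energy at ωB97M-V/def2-TZVP on geometries from B3LYP-D3(BJ)/def2-SVP in the gas phase wherever nothing else is named, with each barrier counted from the separated molecules. Between the two ends of the drawn reaction the calculation places a reaction energy of -14.1 kcal/mol in electronic energy with zero-point energy between the separate, relaxed molecules of the two sides at ωB97M-V/def2-TZVP//B3LYP-D3(BJ)/def2-SVP in the gas phase. And how high is the saddle point? The barrier in electronic energy with zero-point energy above the separated molecules in the gas phase, always with the saddle point and the minima on both sides as optimised at B3LYP-D3(BJ)/def2-SVP, comes to 19.2 kcal/mol at B3LYP-D3(BJ)/def2-SVP, 15.7 kcal/mol at PBE0-D3(BJ)/def2-SVP, 23.2 kcal/mol at ωB97X-D/6-311+G(d,p), 21.8 kcal/mol at ωB97X-D/def2-SVP and 23.4 kcal/mol at ωB97M-V/def2-TZVP. The blind forecast of 28.0 kcal/mol for the barrier in electronic energy with zero-point energy above the separated molecules at ωB97M-V/def2-TZVP//B3LYP-D3(BJ)/def2-SVP in the gas phase was 4.6 kcal/mol too high.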